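What does it cost to carry one hydrogen from a methyl carbon to the methylene end of an ylide, across a chain of six atoms? The reaction as drawn is `CCC(=O)/[C:1](=[C:3](\C)[CH-:10][N+:7](C)=[CH2:9])[CH3:4]>>CCC(=O)[C:1](/[C:3](C)=[CH:10]\[N:7](C)[CH3:9])=[CH2:4]`. As drawn, from left to right, this step is a [1,6] shift of hydrogen from a methyl group, cis to the dipole on the far carbon of the vinyl group, to the methylene end of a vinyl azomethine ylide, giving an N-methyl-1-aminodiene.

In the reactant, C4 is the methyl carbon on C1, and C1 also bears an ethyl ketone group. C1 is double-bonded to C3, which carries a methyl group and is joined to C10. C10 holds the formal negative charge and its neighbour N7 the formal positive charge; N7 bears a methyl group and is double-bonded to C9, the methylene end. The chain from C4 to C9 thus runs through C1, C3, C10 and N7. The drawn product has no formal charges. H4-C4 breaks and H4-C9 forms. C4-C1 rises to a double bond, C1-C3 drops to a single bond, C3-C10 rises to a double bond, and N7-C9 drops to a single bond. Two questions open the analysis: how long are the two bonds to H4 at the saddle point, and where does that point lie between reactant and product?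

The path takes H4 from an H4-C4 distance of 1.12 Å at the reactant end of the path to an H4-C9 distance of 1.11 Å at the product end of the path. The saddle point between these ends has a single imaginary frequency of 1000i cm-1. What do the two bonds measure there? H4-C4 at the transition state, 1.29 Å, is shorter than H4-C9, 1.47 Å.

For the next question, by bond order is meant the Wiberg bond order in the IAO basis, by charge the IAO charge, at B3LYP-D3(BJ)/def2-SVP. How far has each bond to H4 come? H4-C9 has covered 37% of the way to its product bond order at the transition state, and H4-C4 has covered 39% of the way to its product bond order. H4-C4 and H4-C9 are about equally far along at the transition state, with a synchronicity of 0.98 at the transition state. On average the two forming and breaking bonds stand at 38% of their change in bond order at the transition state, and this is an early transition state. Along the carbon chain, the transition state has a bond order of 1.27 for C4-C1 at the transition state, a bond order of 1.31 for C1-C3 and a bond order of 1.47 for C3-C10. The nitrogen end stands at a bond order of 1.25 for N7-C9. Along the path the bonds change in one stage.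

What charge does H4 carry on its way? The calculation has a charge of 0.12 e on H4 at the reactant end of the path, beside a charge of 0.13 e on H4 at the transition state.

How high is the climb? The setting, unless another is named: electronic energy, ωB97M-V/def2-TZVP//B3LYP-D3(BJ)/def2-SVP, the gas phase, with a barrier measured from the minimum at the reactant end of the path. The calculation gives a 6.5 kcal/mol barrier at ωB97M-V/def2-TZVP//B3LYP-D3(BJ)/def2-SVP in the gas phase, in electronic energy, above the minimum at the reactant end of the path. At B3LYP-D3(BJ)/def2-SVP, in electronic energy, the SMD (solvation model based on density) continuum model of acetonitrile in place of the gas phase moves the barrier, counted from the minimum at the reactant end of the path, by 0.8 kcal/mol: the two values count as about the same. Where does the step end? The two ends of the path are related by a -22.6 kcal/mol reaction energy at ωB97M-V/def2-TZVP//B3LYP-D3(BJ)/def2-SVP in the gas phase, in electronic energy, between the minima at the two ends of the path.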